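`CC(C)(c1ccc(C#N)cc1)[CH:2]=[O+:3][BH3-:6]`

Let us start with two bonds, and I want you to keep your eye on them: H6-C2 has to form and B6-H6 has to break. Here is the step as drawn, with the reacting atoms labelled: `CC(C)(c1ccc(C#N)cc1)[CH:2]=[O+:3][BH3-:6]>>CC(C)(c1ccc(C#N)cc1)[CH2:2][O:3][BH2:6]`. The step drawn here, read from left to right, is a hydride shift from boron to carbon in the Lewis adduct of a borane and a carbonyl compound. One convention before you read on: by bond order is meant the Wiberg bond order in the IAO basis.

Now read the left side with me. C2 has a double bond to O3, and it carries one hydrogen and a carbon atom that bears two methyl groups and a benzene ring. That ring has a cyano group in the para position. O3 is bonded to B6 and has a positive formal charge; B6 has a negative formal charge and holds H6 along with two further hydrogens. Now the right side. The former H6 stands on C2, so C2 has two hydrogens. C2-O3 drops to a single bond, and both formal charges have gone. B6 keeps its two other hydrogens and stays on O3. The cyano group, the benzene ring and the two methyl groups are drawn alike on both sides, so you can leave them aside.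

You now have what the drawing can tell you, and the rest is for the calculation. One more convention comes in here: the level is B3LYP-D3(BJ)/def2-SVP in the gas phase and the energies are given in electronic energy, unless something else is named; a barrier is counted from the minimum at the reactant end of the path. The path has a single stage.

Take the path from the reactant end. Where does the transition state lie? The transition state comes at 3% of the stretch of the path in which the bonds change. How high is the barrier? The calculation gives a barrier in electronic energy above the minimum at the reactant end of the path at B3LYP-D3(BJ)/def2-SVP in the gas phase that comes to 14.8 kcal/mol. Right beside it stands a barrier in electronic energy above the minimum at the reactant end of the path at ωB97M-V/def2-TZVP//B3LYP-D3(BJ)/def2-SVP in the gas phase that comes to 13.2 kcal/mol. How far have the bonds come at the transition state? Judged by how far the bond changes have come at the transition state, 6% on average (under 40% early, over 60% late), the transition state is early; the per cent of the stretch says where it lies on the way, which is another measure.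

Now look at H6-C2 and B6-H6. 2% into the stretch of the path in which the bonds change, the electronic energy at B3LYP-D3(BJ)/def2-SVP in the gas phase stands at 14.8 kcal/mol above the minimum at the reactant end of the path; H6-C2 is 2.12 Å long (bond order 0.05), B6-H6 is 1.24 Å long (0.89). Walk on and look at H6-C2 and B6-H6 once more. 74% into that stretch the energy stands at -11.1 kcal/mol; H6-C2 is 1.13 Å long (bond order 0.80), B6-H6 is 1.75 Å long (0.11).

Note that at 74% of that stretch the path is not yet at its end: the energy there lies 26.6 kcal/mol above the minimum at the product end of the path. The step comes with a reaction energy in electronic energy between the minima at the two ends of the path at B3LYP-D3(BJ)/def2-SVP in the gas phase that comes to -37.7 kcal/mol.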